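Question: for the addition of `O=[CH:6]O` to `[H]/[N:3]=[C:5](\O)[N:9]=[C:7]=C`, how high is the barrier, and how does it move when the level of theory is changed while the structures are kept?

At the saddle point the reacting atoms form a ring of six atoms: C6, H6, N3, C5, N9 and C7. The bonds that change are read off the labelled reaction `O=[CH:6]O.[H]/[N:3]=[C:5](\O)[N:9]=[C:7]=C>>C=[C:7](/[N:9]=[C:5](/O)[NH2:3])[C:6](=O)O`. In the acid, C6 carries H6. In the second molecule, N3 is doubly bonded to C5, C5 is singly bonded to N9, and N9 is doubly bonded to C7, which also bears a terminal methylene end. In the product `C=[C:7](/[N:9]=[C:5](\[NH2:3])O)[C:6](=O)O`, C6 sits on C7 and the former H6 sits on N3. The C6-H6 bond breaks. The C6-C7 bond forms. The N3-H6 bond forms. Within the chain, C5-N3 drops to a single bond, C5-N9 rises to a double bond, and C7-N9 drops to a single bond. All of this is drawn as one step between two separate molecules and a single product.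

An energy needs a convention, and here barriers are counted from the separated molecules; unless something else is named they are given in electronic energy, in the gas phase, at B3LYP-D3(BJ)/def2-SVP. The saddle point and the minima on both sides were optimised there, and every other level is a single point on those structures.

How high is the climb at the level of the optimisation? The calculation gives a barrier of 22.4 kcal/mol in electronic energy above the separated molecules at B3LYP-D3(BJ)/def2-SVP in the gas phase.

What does the second level give for the same step? The calculation gives a barrier of 27.8 kcal/mol in electronic energy above the separated molecules at B3LYP/def2-SVP//B3LYP-D3(BJ)/def2-SVP in the gas phase. Set against the starting value, in electronic energy in the gas phase, the change from B3LYP-D3(BJ)/def2-SVP to B3LYP/def2-SVP//B3LYP-D3(BJ)/def2-SVP raises the barrier, counted from the separated molecules, by 5.4 kcal/mol.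

What does the third level give? Here the calculation yields a barrier of 29.8 kcal/mol in electronic energy above the separated molecules at ωB97M-V/def2-TZVP//B3LYP-D3(BJ)/def2-SVP in the gas phase. Against the level of the optimisation, in electronic energy in the gas phase, the change from B3LYP-D3(BJ)/def2-SVP to ωB97M-V/def2-TZVP//B3LYP-D3(BJ)/def2-SVP raises the barrier, counted from the separated molecules, by 7.4 kcal/mol.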